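`[CH2:2]=[N+:1]=[N-:4].c1coc([C:7]#[CH:6])n1`

What stays the same in both reactions is diazomethane, `[CH2:2]=[N+:1]=[N-:4]`, and the kind of bond it meets: a carbon-carbon triple bond between C7 and C6, with a hydrogen on C6. Let us draw both reactions on the board. For the oxazol-2-yl member we have `[CH2:2]=[N+:1]=[N-:4].c1coc([C:7]#[CH:6])n1>>c1coc([C:7]2=[CH:6][N:4]=[N:1][CH2:2]2)n1`, and for the cyanomethyl member we have `[CH2:2]=[N+:1]=[N-:4].N#CC[C:7]#[CH:6]>>N#CC[C:7]1=[CH:6][N:4]=[N:1][CH2:2]1`. In each, the methylene end C2 bonds to C7 and the terminal nitrogen N4 bonds to C6. Two bonds form, C2-C7 and N4-C6, and the product carries a five-membered ring.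

What we have changed is the group on C7: an oxazol-2-yl ring in one reaction, a cyanomethyl group in the other. That group sits directly on an atom that gains a bond. C6, the other reacting carbon of the alkyne, keeps its hydrogen in both.

So we have some open questions. How high is the barrier with each group? Does the change show up in the bond at the carbon carrying the group, or at the other end of the forming ring? And where does each reaction end?

We need a convention for the energies: unless the sentence names something else, read every energy as electronic energy at ωB97M-V/def2-TZVP on geometries from B3LYP-D3(BJ)/def2-SVP in the gas phase and every barrier as measured from the separated molecules. Now the barrier itself. From the oxazol-2-yl member to the cyanomethyl member the barrier in electronic energy above the separated molecules at ωB97M-V/def2-TZVP//B3LYP-D3(BJ)/def2-SVP in the gas phase goes up by 3.7 kcal/mol, from 11.1 kcal/mol to 14.8 kcal/mol.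

Let us look at the two transition states, beginning with C2-C7, the bond made at the carbon that carries the group. On the board we put lengths of 2.23 Å for C2-C7 and 2.39 Å for N4-C6 at the transition state of the oxazol-2-yl member, and next to them lengths of 2.24 Å for C2-C7 and 2.33 Å for N4-C6 at the transition state of the cyanomethyl member. How far has each new bond come? Bond orders are Wiberg bond orders in the IAO basis, at B3LYP-D3(BJ)/def2-SVP, and the two members are about the same in the C2-C7 distance, the share of its change in bond order that C2-C7 has made and the share of its change in bond order that N4-C6 has made, all at the transition state.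

That leaves N4-C6, the bond made at the carbon with the hydrogen. N4-C6 at the transition state of the cyanomethyl member, 2.33 Å, is shorter than that bond at the transition state of the oxazol-2-yl member, 2.39 Å.

Where on the path do these saddle points sit? The transition state is early in both members.

Now we follow the path on to the products, `[CH:6]1=[C:7](c2ncco2)[CH2:2][N:1]=[N:4]1` and `N#CC[C:7]1=[CH:6][N:4]=[N:1][CH2:2]1`. As drawn, C2-N1 drops to a single bond, and C7-C6 goes from triple to double. C2 ends up joined to both N1 and C7, N4 ends up joined to both N1 and C6, and the varied group stays on C7. How do the two reaction energies stand? The reaction energy in electronic energy between the separate, relaxed molecules of the two sides at ωB97M-V/def2-TZVP//B3LYP-D3(BJ)/def2-SVP in the gas phase for the cyanomethyl member, -57.9 kcal/mol, is higher than that for the oxazol-2-yl member, -61.7 kcal/mol.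

We close on the pair of barriers once more, where the barrier in electronic energy above the separated molecules at B3LYP-D3(BJ)/def2-SVP in the gas phase for the oxazol-2-yl member, 8.0 kcal/mol, is lower than that for the cyanomethyl member, 11.5 kcal/mol.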